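In `O=C1CC/[N+:4](=[CH:5]\C2CC2)[N-:1]1.N#CC[N:7]=[CH2:6]>>N#CC[N:7]1[C@H:5](C2CC2)[N:4]2CCC(=O)[N:1]2[CH2:6]1` I have two bonds to make, C5-N7 and N1-C6. C5-N4 drops to a single bond. N7-C6 drops to a single bond. That is the cyclopropyl member: the dipole `O=C1CC/[N+](=C\C2CC2)[N-]1` and the imine `C=NCC#N`.

Now I swap one group. The cyclopropyl group on C5 goes, a methoxymethyl group takes its place, and the dipole becomes `COC/[CH:5]=[N+:4]1\CCC(=O)[N-:1]1`. The imine stays as it is. C5 is one end of C5-N7. The changed group sits right on an atom that gains a bond.

I have four questions. What does the swap do to the barrier? Does the charge on C5 move? Do the two new bonds get equally far in both members? Where does each step end?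

Barrier first. Energies are given in electronic energy at ωB97M-V/def2-TZVP//B3LYP-D3(BJ)/def2-SVP in the gas phase and a barrier is counted from the separated molecules, unless something else is named. For this pair, going from the cyclopropyl member to the methoxymethyl member raises the barrier in electronic energy above the separated molecules at ωB97M-V/def2-TZVP//B3LYP-D3(BJ)/def2-SVP in the gas phase by 2.0 kcal/mol, from 0.9 kcal/mol to 2.9 kcal/mol.

Now I look at the two transition states. The cyclopropyl member has an endo one, and the methoxymethyl member has an endo one too. The bond orders are of Wiberg's kind, in the IAO basis and the charges are IAO charges, at B3LYP-D3(BJ)/def2-SVP. The transition state is central in both members.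

I start at C5, where the group sits. The charge on C5 at the transition state of the methoxymethyl member, 0.02 e, is more negative than that at the transition state of the cyclopropyl member, 0.06 e.

Then C5-N7, the bond on that same carbon. How far has it come in each member? Then N1-C6, at the other end of the dipole. How far has that one come? I also want the charges on N1, N7 and C6. The two members are about the same in the share of its change in bond order that C5-N7 has made, the share of its change in bond order that N1-C6 has made, the charge on N1, the charge on N7 and the charge on C6, all at the transition state.

On to the end of the step. The new ring stands in `N#CCN1CN2C(=O)CCN2[C@H]1C1CC1` for the cyclopropyl member and in `COC[C@@H]1N(CC#N)CN2C(=O)CCN12` for the methoxymethyl member. The reaction energy in electronic energy between the separate, relaxed molecules of the two sides at ωB97M-V/def2-TZVP//B3LYP-D3(BJ)/def2-SVP in the gas phase for the cyclopropyl member, -38.2 kcal/mol, is higher than that for the methoxymethyl member, -41.4 kcal/mol.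

One more comparison of the two members. The barrier in electronic energy above the separated molecules at B3LYP-D3(BJ)/def2-SVP in the gas phase for the cyclopropyl member, -2.0 kcal/mol, is lower than that for the methoxymethyl member, -0.6 kcal/mol.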